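Look at this reaction with me, and begin with what sits on the atoms that react: `C[C:8](=O)[O:7]/[C:3](C)=[C:6](/C)[C:2](C(F)(F)F)=[O:9]>>C[C:8](=O)[O:9]/[C:2](C(F)(F)F)=[C:6](/C)[C:3](C)=[O:7]`. What does the left side carry? O7 holds the acetyl group through C8, and C8 also bears a methyl group and its own carbonyl oxygen. O7 stands on C3, which bears a methyl group, and C3 is double-bonded to C6, which bears a methyl group as well. C6 is joined to C2, and C2 bears the trifluoromethyl group and is double-bonded to O9. So you have a chain of five atoms, O7, C3, C6, C2 and O9, with the acetyl group on one end.

Now compare the right side. O9-C8 forms and O7-C8 breaks. C3-O7 and C2-C6 each rise to a double bond, while C6-C3 and O9-C2 each drop to a single bond. The step drawn here, read from left to right, is a 1,5-shift of an acyl group between the two oxygens of an enol ester of a 1,3-dicarbonyl compound.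

How high is the barrier for this step, and how far does that number differ from level to level? Those two questions are open. The saddle point and the minima on both sides were optimised at B3LYP-D3(BJ)/def2-SVP, and every other level is a single point on those geometries. For the energies, the level here is B3LYP-D3(BJ)/def2-SVP in the gas phase and the kind of energy electronic energy, save where another is named; a barrier is measured from the reactant at its lowest located minimum.

You start from a barrier in electronic energy above the reactant at its lowest located minimum at B3LYP-D3(BJ)/def2-SVP in the gas phase that comes to 13.1 kcal/mol. Next comes a barrier in electronic energy above the reactant at its lowest located minimum at B3LYP/6-31G(d)//B3LYP-D3(BJ)/def2-SVP in the gas phase that comes to 13.2 kcal/mol, and then a barrier in electronic energy above the reactant at its lowest located minimum at B3LYP/def2-SVP//B3LYP-D3(BJ)/def2-SVP in the gas phase that comes to 13.0 kcal/mol. With the larger basis set on the next line, the calculation finds a barrier in electronic energy above the reactant at its lowest located minimum at B3LYP-D3(BJ)/def2-TZVP//B3LYP-D3(BJ)/def2-SVP in the gas phase that comes to 12.6 kcal/mol. What of the two remaining levels? One has a barrier in electronic energy above the reactant at its lowest located minimum at ωB97M-V/def2-TZVP//B3LYP-D3(BJ)/def2-SVP in the gas phase that comes to 14.8 kcal/mol, and the other has a barrier in electronic energy above the reactant at its lowest located minimum at ωB97X-D/6-311+G(d,p)//B3LYP-D3(BJ)/def2-SVP in the gas phase that comes to 15.2 kcal/mol.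

And where does the product stand against the reactant? The first three levels give a 0.2 kcal/mol reaction energy in electronic energy between the reactant and the product, each at its lowest located minimum at B3LYP-D3(BJ)/def2-SVP in the gas phase, a 0.5 kcal/mol reaction energy in electronic energy between the reactant and the product, each at its lowest located minimum at B3LYP/6-31G(d)//B3LYP-D3(BJ)/def2-SVP in the gas phase and a 0.1 kcal/mol reaction energy in electronic energy between the reactant and the product, each at its lowest located minimum at B3LYP/def2-SVP//B3LYP-D3(BJ)/def2-SVP in the gas phase. The other three give a -0.2 kcal/mol reaction energy in electronic energy between the reactant and the product, each at its lowest located minimum at B3LYP-D3(BJ)/def2-TZVP//B3LYP-D3(BJ)/def2-SVP in the gas phase, a -1.0 kcal/mol reaction energy in electronic energy between the reactant and the product, each at its lowest located minimum at ωB97M-V/def2-TZVP//B3LYP-D3(BJ)/def2-SVP in the gas phase and a -0.7 kcal/mol reaction energy in electronic energy between the reactant and the product, each at its lowest located minimum at ωB97X-D/6-311+G(d,p)//B3LYP-D3(BJ)/def2-SVP in the gas phase.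

Now hold each barrier against the geometry's own level, taking the levels in the same order. From B3LYP-D3(BJ)/def2-SVP to B3LYP/6-31G(d)//B3LYP-D3(BJ)/def2-SVP the barrier, counted from the reactant at its lowest located minimum, moves by 0.1 kcal/mol, which counts as about the same; both barriers are in electronic energy in the gas phase. From B3LYP-D3(BJ)/def2-SVP to B3LYP/def2-SVP//B3LYP-D3(BJ)/def2-SVP the barrier, counted from the reactant at its lowest located minimum, moves by 0.1 kcal/mol, which counts as about the same; both barriers are in electronic energy in the gas phase. From B3LYP-D3(BJ)/def2-SVP to B3LYP-D3(BJ)/def2-TZVP//B3LYP-D3(BJ)/def2-SVP the barrier, counted from the reactant at its lowest located minimum, moves by 0.5 kcal/mol, which counts as about the same; both barriers are in electronic energy in the gas phase. From B3LYP-D3(BJ)/def2-SVP to ωB97M-V/def2-TZVP//B3LYP-D3(BJ)/def2-SVP the barrier, counted from the reactant at its lowest located minimum, rises by 1.7 kcal/mol; both barriers are in electronic energy in the gas phase. From B3LYP-D3(BJ)/def2-SVP to ωB97X-D/6-311+G(d,p)//B3LYP-D3(BJ)/def2-SVP the barrier, counted from the reactant at its lowest located minimum, rises by 2.1 kcal/mol; both barriers are in electronic energy in the gas phase.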